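How far along its path does the saddle point of this step lie, how does that position go with the reaction energy, and does this step go with its class?

The groups at the reacting atoms can be read off the labelled reaction `C[SiH:4](C)[C@@H:6]1[CH:3]=[CH:1][CH:9]=[C:2]1c1cccc(Cl)c1>>C[SiH:4](C)[C@:2]1(c2cccc(Cl)c2)[CH:6]=[CH:3][CH:1]=[CH:9]1`. Si4 carries two methyl groups and one hydrogen, and on the left side it is bonded to C6. C6 carries Si4 and one hydrogen, and its ring neighbours are C2 and C3. C2, the other ring neighbour of C6, carries the meta-chlorophenyl group and has no hydrogen. C3, C1 and C9 each carry one hydrogen and no other group.

The reactant `C[SiH:4](C)[C@@H:6]1[CH:3]=[CH:1][CH:9]=[C:2]1c1cccc(Cl)c1` is a five-membered carbon ring with two double bonds, one joining C3 to C1 and one joining C9 to C2, and C6 is its one saturated carbon. The product `C[SiH:4](C)[C:2]1(c2cccc(Cl)c2)[CH:6]=[CH:3][CH:1]=[CH:9]1` has the same five-membered carbon ring, but C2 is now the saturated carbon, and it carries both the silyl group and the meta-chlorophenyl group. Its two double bonds join C6 to C3 and C9 to C1.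

The step drawn here, read from left to right, is a [1,5]-sigmatropic shift of a silyl group around a cyclopentadiene ring.

Between the two sides, Si4-C2 forms and Si4-C6 breaks. Si4 keeps its two methyl groups and its hydrogen throughout, and the meta-chlorophenyl group stays on C2. C6 keeps its hydrogen, and it ends with the silyl group gone and a double bond in the ring. C6-C3 rises to a double bond. C9-C1 rises to a double bond. C2-C9 drops to a single bond. C1-C3 drops to a single bond. These four changes run around the ring through C6, C3, C1, C9 and C2, so all five ring carbons take part in them. C2 and C6, the two carbons between which Si4 moves, stay joined by a bond drawn single on both sides. C2 goes from a ring carbon with a double bond to a carbon with four single bonds, and C6 goes the opposite way.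

Energies are electronic, at B3LYP-D3(BJ)/def2-SVP in the gas phase, counted from the minimum at the reactant end of the path; how far a bond has come means the share made of its change in Wiberg bond order between the path's two ends.

17.3 kcal/mol is the barrier, +7.2 kcal/mol the reaction energy.

The saddle point in numbers: Si4-C2 2.22 Å (bond order 0.36) and Si4-C6 2.21 Å (bond order 0.39).

There the two forming and breaking bonds have come 51% of their way on the mean; in its class, 152 steps computed alike, the median is 51% and eight of ten lie between 49% and 54%: this step lies inside that span.

Cut in two at their median reaction energy, +1.4 kcal/mol, these steps part so: the half with the lower reaction energies has its saddle points at a median of 50%, the other half at 52%: in this class the bonds have come less far at the saddle points of the steps with the lower reaction energies; this step is of the half with the higher reaction energies.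

The 87 classes computed alike, cut in three by their median reaction energies: in the most downhill third (-107.9 kcal/mol to -31.5 kcal/mol) the classes' saddle points lie at a median of 27%, in the middle third at 39%, in the third at the uphill end (-9.5 kcal/mol to +39.7 kcal/mol) at 51%; this step's class, at +1.4 kcal/mol, is of the last third; for related steps textbooks know this direction, the more downhill the earlier the saddle point, as the Hammond postulate.

In this step's class the bonds have come within 3 points of the class's median in eight of ten or more of the steps: so much to allow for on a next step of the class; less far the lower that next step's reaction energy.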